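Question: in the step `C[C:7]1=[C:9](Br)[C@H:3]2[C:11](=O)[O:1][C@@H:10]1[CH:4]=[CH:2]2>>O=[C:11]=[O:1].C[c:7]1[cH:10][cH:4][cH:2][cH:3][c:9]1Br`, which bonds change, and how does this step stand within its class?

Among the reacting atoms, C3 bears one hydrogen and stands next to C9, which carries bromine, while C10 bears one hydrogen and stands next to C7, which carries a methyl group. C11 bears a carbonyl oxygen and is bonded to O1. The step drawn here, read from left to right, is a retro-Diels-Alder loss of carbon dioxide from the bicyclic adduct of a 2-pyrone and an alkyne.

The reactant is a bicycle whose bridgeheads, C3 and C10, are linked by three two-atom bridges: the C9-C7 double bond, the C2-C4 double bond and the C11-O1 ester link. Two molecules stand on the product side. One is carbon dioxide, built from C11, O1 and the carbonyl oxygen. The other is a benzene ring of the carbons C3, C2, C4, C10, C7 and C9, with the methyl group on C7 and bromine on the neighbouring C9. Both bonds that break tie the ester bridge to a bridgehead: C3-C11 breaks and C10-O1 breaks. O1-C11 rises to a double bond. No pair of atoms that is apart on the reactant side is bonded on the product side.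

Each reaction energy is taken between the separate, relaxed molecules of the two sides; all energies are electronic energies in the gas phase; the two levels differ in how the energy is computed, not in the structures: the geometries are those of B3LYP-D3(BJ)/def2-SVP. This step's reaction energy is -52.8 kcal/mol at B3LYP/def2-SVP and -47.4 kcal/mol at B3LYP-D3(BJ)/def2-SVP; that is a shift of +5.4 kcal/mol. Among the 367 steps counted for this class, the shift has a median of +5.7 kcal/mol, eight of ten from +5.4 kcal/mol to +6.4 kcal/mol; among those counted, this step lies at the lower end of that span. For a further step of this class, add 5.7 kcal/mol to its reaction energy at B3LYP/def2-SVP to estimate the one at B3LYP-D3(BJ)/def2-SVP, allowing 0.7 kcal/mol, that span's farthest reach from its median; it is the shift's spread that the margin measures: how near either level comes to the true value is another matter. On this step: -52.8 kcal/mol plus 5.7 kcal/mol gives -47.1 kcal/mol; at B3LYP-D3(BJ)/def2-SVP the calculation gives -47.4 kcal/mol; the two values lie 0.3 kcal/mol apart, inside the margin.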